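In `CCC[CH2:7][C:8][O:4]C>>CCC/[CH:7]=[CH:8]\[O:4]C`, the bond to be made is H7-C8 and the bond to be broken is H7-C7. As drawn, from left to right, this step is a 1,2-shift of hydrogen in a singlet carbene.

What is the reactant? It is a chain of five carbons that ends at C8, the carbene carbon. From the far end, the chain runs through a propyl group to the methylene carbon C7, and then to C8. C8 has two neighbours, C7 and O4, and bears no hydrogen. O4 carries a methyl group, so C8 bears a methoxy group. Reactant and product are isomers, each with six carbons, twelve hydrogens and one oxygen, and neither is drawn with a formal charge.

What sits at the carbon that gives up the hydrogen? C7 bears the propyl group, C8 and two hydrogens: H7 and one unnamed hydrogen. C7 and C8 are directly bonded, so H7 passes between neighbouring atoms.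

Which parts of the molecule take no part in the bonds that form or break? The three carbons of the propyl group and the methyl group on O4 are untouched by them. O4 is attached to C8 by a single bond as drawn on both sides of the arrow.

What is new in the product? C7-C8 rises to a double bond. C8 now bears the former H7, and C7 bears one hydrogen beside the propyl group. The propyl group on C7 and the methoxy group on C8 are drawn on the same side of that double bond.

Both barriers are electronic energies in the gas phase, counted from the reactant at its lowest located minimum, on geometries from B3LYP-D3(BJ)/def2-SVP. +0.2 kcal/mol: by so much this step's barrier moves from B3LYP/def2-SVP, 20.3 kcal/mol, to B3LYP-D3(BJ)/def2-SVP, 20.5 kcal/mol. Its class, 117 steps computed alike, has a median of +0.3 kcal/mol for that change, with eight of ten from 0.0 kcal/mol to +1.3 kcal/mol: this step lies inside that span. The class's median move, +0.3 kcal/mol, is small: what counts on a next step of this class computed alike is the allowance: the barrier at B3LYP/def2-SVP with the median added came within 1.0 kcal/mol of the barrier at B3LYP-D3(BJ)/def2-SVP in eight of ten or more of these steps. On this step itself 20.3 kcal/mol with the median added gives 20.6 kcal/mol, 0.1 kcal/mol from the 20.5 kcal/mol at B3LYP-D3(BJ)/def2-SVP: within that allowance; taken as it is, the barrier at B3LYP/def2-SVP misses that at B3LYP-D3(BJ)/def2-SVP by 0.2 kcal/mol; this step is one of the 117 steps counted.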